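We begin at the reactant end of the path, with the chain of nitrogens still open on the ring, and we write the whole change on the board: `O=[N+]([O-])c1ccc(-c2ccc[c:1]([N:9]=[N+:4]=[N-:7])[n:8]2)cc1>>O=[N+]([O-])c1ccc(-c2ccc[c:1]3[n:9][n:4][n:7][n:8]23)cc1`.

As drawn, from left to right, this step is an azide-tetrazole ring closure.

Let us read the left side slowly. There is a six-membered ring with one nitrogen, N8, and right beside it the carbon C1. C1 carries a chain of three nitrogens, N9, N4 and N7, with a formal plus charge on N4 and a formal minus charge on N7. As drawn, four bonds separate N7 from N8. The ring carbon on the other side of N8 carries a benzene ring with a nitro group at its para position, and none of those atoms bears a label.

Now the right side. C1, N9, N4, N7 and N8 make up a ring, and the formal charges on the chain are gone. The drawn product has a five-membered ring sharing one edge with a six-membered ring.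

What has to happen between the two drawings? N8-N7 forms, and it is the one new bond. By bond order is meant the Wiberg bond order in the IAO basis. In those terms the bond order of C1-N9 goes up and that of N4-N7 goes down, and these are the two other changes on our list.

That leaves three questions on the board. Where on the stretch of the path in which the bonds change does the transition state lie? How high is it? And in how many stages does the path run?

To put heights on the board we need a convention. What follows is electronic energy at B3LYP-D3(BJ)/def2-SVP in the gas phase wherever nothing else is named, with each barrier counted from the minimum at the reactant end of the path.

We keep our eyes on one gap, the one between N8 and N7. At 3% of the stretch of the path in which the bonds change the electronic energy at B3LYP-D3(BJ)/def2-SVP in the gas phase is 14.6 kcal/mol above the minimum at the reactant end of the path, with N8-N7 at 2.43 Å (bond order 0.10).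

Now we look at the top of the climb. Where does the transition state lie? The transition state lies at 50% of the stretch of the path in which the bonds change, and judged by how far the bond changes have come, the transition state is early.

How high is it? For the climb the calculation gives a barrier in electronic energy above the minimum at the reactant end of the path at B3LYP-D3(BJ)/def2-SVP in the gas phase that comes to 21.4 kcal/mol. Beside it stands a barrier in electronic energy above the minimum at the reactant end of the path at ωB97M-V/def2-TZVP//B3LYP-D3(BJ)/def2-SVP in the gas phase that comes to 20.3 kcal/mol.

And the number of stages? The path runs in one stage.

Back to our gap, then, with the two ring-closing atoms at the saddle point in view. At 50% of the stretch of the path in which the bonds change the electronic energy at B3LYP-D3(BJ)/def2-SVP in the gas phase is 21.4 kcal/mol above the minimum at the reactant end of the path, with N8-N7 at 1.95 Å (bond order 0.48).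

At 50% of that stretch the path is not yet at its end: the energy there lies 17.1 kcal/mol above the minimum at the product end of the path. The calculation gives a 4.3 kcal/mol reaction energy in electronic energy between the minima at the two ends of the path at B3LYP-D3(BJ)/def2-SVP in the gas phase.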